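Bonds to settle in `C[C@H:5]1[N:6]=[N:7][CH2:8][CH:4]=[C:3]1C1OCCO1>>C/[CH:5]=[C:3](\C1OCCO1)[CH:4]=[CH2:8].[N:6]#[N:7]`: C5-N6 and C8-N7 both break, and no new bond forms between atoms that were apart. The reactant is a six-membered ring, read round as C5, N6, N7, C8, C4, C3, holding one nitrogen-nitrogen double bond and one carbon-carbon double bond, the latter between C3 and C4. C5 sits beside N6; it is a stereogenic carbon carrying a methyl group and one hydrogen. C8 sits beside N7 and is a plain methylene. On the ring's carbon-carbon double bond, C4 carries one hydrogen, and C3, which is also joined to C5, carries a five-membered dioxolane ring, attached through the acetal carbon between its two oxygens. N6 and N7 leave as dinitrogen, in which N7-N6 rises to a triple bond. The four ring carbons left behind form an open chain: C5-C3 rises to a double bond, C4-C8 rises to a double bond, and C3-C4 drops to a single bond. C5 is now an alkene carbon with its methyl group, and C8 a terminal methylene.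

As drawn, this reaction is a retro-Diels-Alder loss of dinitrogen from a 3,6-dihydropyridazine to a diene; a card (the numbers of one class's reactions, counted together) of that class is counted over 48 such reactions that we have computed ourselves; these reactions all start from a 3,6-dihydropyridazine with groups beside nitrogen and on the double bond; for each the path counted is the one that forms the new stereogenic double bond in the (Z) form. Electronic energies throughout, at ωB97M-V/def2-TZVP//B3LYP-D3(BJ)/def2-SVP in the gas phase; barriers are measured from the minimum at the reactant end of the path. On the card the middle eight tenths of the barriers run from 11.0 kcal/mol to 16.7 kcal/mol, around a median of 14.0 kcal/mol. For a member left out, the estimate by the others' median lies 2.1 kcal/mol from its calculated barrier on the mean; it comes within two kcal/mol for 40% of the members. This reaction's own estimate, made without it, is 14.0 kcal/mol. 12.5 kcal/mol is the barrier from this reaction's own calculation. Among the card's barriers this one lies inside the span that holds eight of ten. 1.5 kcal/mol too high: so the estimate came out, a miss smaller than the card's mean error of 2.1 kcal/mol. The card tells the two breaking bonds by their length: in each of its reactions the shorter one and the longer one; at the saddle point, for the shorter breaking bond (C8-N7 here) the card's middle eight tenths run from 1.71 Å to 1.84 Å, the card's estimate is 1.80 Å, the calculated length 1.83 Å; for the longer breaking bond (C5-N6 here) the card's middle eight tenths run from 1.85 Å to 1.97 Å, the card's estimate is 1.88 Å, the calculated length 1.85 Å.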